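`C=C/[CH:2]=[N+:5](/C)[O-:4].C[C:8]([N+](=O)[O-])=[CH2:6]>>C=C[C@H:2]1[N:5](C)[O:4][C@@:8](C)([N+](=O)[O-])[CH2:6]1`

`C/[CH:2]=[N+:5](/C)[O-:4].C[C:8]([N+](=O)[O-])=[CH2:6]>>C[C@@H:2]1[N:5](C)[O:4][C@:8](C)([N+](=O)[O-])[CH2:6]1`

Read from left to right, both reactions drawn here are of one class: each is a 1,3-dipolar cycloaddition of a nitrone to an alkene.

Both reactions share one alkene partner, a propene that carries a nitro group: C6 is its terminal methylene carbon, and C8, doubly bonded to C6, bears a methyl group and the nitro group. Both also share the core of the nitrone: C2 is doubly bonded to N5, N5 carries a methyl group and a formal positive charge, and O4, singly bonded to N5, carries a formal negative charge. The same two new bonds form in each case, C2-C6 and O4-C8. C2-N5 drops to a single bond, and C6-C8 drops to a single bond. No bond is drawn as breaking. The one group that differs sits on C2, an atom that gains a bond: the vinyl member has a vinyl group there, and the methyl member has a methyl group. Each product is a five-membered ring running through C2, N5, O4, C8 and C6, with N5 and O4 formally neutral. In this ring, C8 keeps its methyl and nitro groups, N5 keeps its methyl group, and C2 bears the group that names the member. The carbon-carbon double bond of the vinyl group is still drawn in the vinyl member's product.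

The geometries come from the gas phase for both media; every barrier below is an electronic energy at B3LYP-D3(BJ)/def2-SVP; either member's barrier starts from the separated molecules; which barrier is the lower is said only for gaps over 1.0 kcal/mol. The members are compared by their exo transition states, and the endo ones are left out. The vinyl member's barrier stands at 7.5 kcal/mol and the methyl member's at 4.2 kcal/mol in the gas phase; the methyl member's is the lower by 3.3 kcal/mol. In a conductor-like polarizable continuum model of toluene, the vinyl member has a barrier of 8.7 kcal/mol and the methyl member one of 5.3 kcal/mol: the two lie 3.4 kcal/mol apart, and the methyl member has the lower barrier. With the change of medium the vinyl member's barrier moves by +1.2 kcal/mol and the methyl member's by +1.1 kcal/mol; the gap between the two, counted as the methyl member's barrier less the vinyl member's, changes from -3.3 kcal/mol to -3.4 kcal/mol, by 0.1 kcal/mol. Among 211 counted pairs that 286 reactions of the class form, barriers move by 1.6 kcal/mol in the median, gaps by 0.3 kcal/mol, each taken without its sign; in eight of ten pairs the gap moves by 0.5 kcal/mol at most; of the 136 pairs whose gap is called in the gas phase, the order in the conductor-like model of toluene is the same in 125, the reverse in none and too close to call in 11; the count takes in this pair too. Where a further pair of the class comes in, what the gap is in the gas phase serves as the estimate in the conductor-like model of toluene, and eight of ten stay within 0.5 kcal/mol of that; a barrier by itself moves by 1.6 kcal/mol in the median, at least twice as far as a gap (0.3 kcal/mol); these numbers leave aside how near the continuum model comes to the truth. This pair's gap moves by 0.1 kcal/mol, within the allowance of 0.5 kcal/mol; the pair's order holds: the methyl member has the lower barrier in the gas phase and in the conductor-like model of toluene.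

How often such an estimate holds was counted on some computed cases of the class; for further cases it may hold less often.

Outside that comparison, on the same geometries, the more reliable ωB97M-V/def2-TZVP gives gas-phase barriers of 12.4 kcal/mol for the vinyl member and 11.7 kcal/mol for the methyl member. By those values the two barriers are too close to rank. In toluene, by the same solvent shifts as above, they become 13.6 kcal/mol for the vinyl member and 12.8 kcal/mol for the methyl member, so there the two barriers are too close to rank.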